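The part that moves in each of these molecules is a bond between ring atoms, and the rest of the molecule rides along as the ring on its far end turns. In each the step is a biaryl-type turn through the plane. No bond forms or breaks along the path, and the start and end are drawn alike. The origin of the energies and coordinates is the neural network potential OrbMol v2.

Case A is `CC#C[C@@H](Cc1nnn[nH]1)c1ccc(OCc2ccc3s[c:7]([Cl:8])[c:4](-[c:2]4[c:3](C)ccc[cH:6]4)[c:5]3c2)cc1`. Its bond C4-C2 joins the thiophene ring of a benzothiophene to a benzene ring. Next to the axis of case A, C3 bears a methyl group, C6 bears a hydrogen, C7 bears a chlorine and C5 belongs to a fused ring. The benzene ring of the benzothiophene carries a methylene ether leading to a further benzene ring, and that ring holds a stereocentre with a propynyl group and a methylene-linked tetrazole. All of this sits away from the turning bond and travels as a passenger.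

Case B is `CCN(CC)c1nc(C)[n:15][c:9]2n1n[c:16](C)[c:13]2-[c:14]1[c:10](Cl)cc(Cl)c[cH:11]1`. Its bond C13-C14 joins the pyrazole ring of a pyrazole fused to a triazine to a benzene ring. Of the four atoms beside the axis of case B, C16 bears a methyl group, C9 belongs to a fused ring, C11 bears a hydrogen and C10 bears a chlorine. C9 is bonded to N15, a triazine ring nitrogen with no substituent, and a diethylamino group and a methyl group sit elsewhere on the triazine ring.

Case C is `CCCN(Cc1c(C(F)(F)F)[n:18][c:20]2n1c[c:19](Cl)[n:24]2-[c:17]1[c:22](C)cc(OC)c[cH:23]1)CC1CC1`. Its bond N24-C17 runs from a nitrogen of an imidazole ring, fused to a second imidazole ring, to a benzene ring bearing a methoxy group. Around N24-C17 of case C, C19 bears a chlorine, C20 belongs to a fused ring, C23 bears a hydrogen and C22 bears a methyl group. C20 is bonded to N18, a ring nitrogen with no substituent, and the second imidazole ring carries a trifluoromethyl group and a methylene linked to an amine with propyl and cyclopropylmethyl groups.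

How do the barriers to this turn rank among these molecules?

The answer begins with the geometry along each path. Going through the plane brings C7 of case A past C6 and C5 past C3. In the form it leaves the angle between the two ring planes of case A is about 70°, at the saddle point 9°, in the form it reaches about 70°. On the edge where C7 of case A faces C6, the closest contact at the transition state is Cl8···H6 at 2.23 Å. The second path follows the same pattern. Going through the plane brings C9 of case B past C11 and C16 past C10. The angle between the two ring planes of case B is about 55° in the form it leaves, 0° at the saddle and about 60° in the form it reaches. On the edge where C9 of case B faces C11, the closest contact at the transition state is N15···H11 at 1.99 Å. The third path again carries each ring past the other. At the transition state C20 of case C faces C23 and C19 faces C22. At the transition state the twist of one ring against the other of case C comes to 2°; it is about 70° in the form it leaves and about 80° in the form it reaches. Where C20 of case C passes C23, the nearest approach is N18···H23 at 1.93 Å. The potential approximates ωB97M-V in def2-TZVPD. With the geometries in hand, the energies come next. Gas-phase electronic energy is meant, measured from the first minimum. The computation shows a climb of 32.7 kcal/mol to the saddle point for case A and a climb of 12.3 kcal/mol to the saddle point for case B. It also gives a 21.7 kcal/mol barrier for case C. A single starting conformer stands behind each barrier. The end minus the start of case A is 0.1 kcal/mol, too little to call one the lower. The end minus the start of case B is 0.2 kcal/mol, too little to call one the lower. The end minus the start of case C comes to 0.1 kcal/mol, and the two count as level. Each molecule has one located transition state here, and more may exist. Setting the barriers side by side answers the question. Ranked by rising barrier: case B, case C, case A. Case C turns about a nitrogen-carbon bond, the other cases about a carbon-carbon bond, and each has its own ring system. These are different molecules, so a gap in barrier need not come from the axis alone.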